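Which groups sit on the reacting atoms as drawn in `[H]/[N:8]=[C:3](/[CH:1]=[CH:6]\N=C)[NH:7]N>>C=N[CH:6]([CH:1]=[C:3]=[NH:8])[NH:7]N`? On the left, C3 has three neighbours: the imine nitrogen N8, which carries one hydrogen; the hydrazino nitrogen N7, which carries one hydrogen and an amino group; and C1, which carries one hydrogen. A double bond joins C1 to C6. Besides its one hydrogen, C6 bears the nitrogen of a methylideneamino group, whose nitrogen is doubly bonded to a terminal methylene. The reactant is an open, neutral chain, and so is the product.

The steps of its class are taken from two public data sets and computed anew: those in which the same pattern of bonds between the same elements forms, breaks and changes in order.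

Which bonds change? The hydrazino group travels by way of N7, from one end of the carbon chain C3, C1, C6 to the other end. The bond N7-C3 breaks and the new bond N7-C6 forms. C6-C1 drops to a single bond, and C3-C1 rises to a double bond. C3-N8 is drawn as a double bond on both sides of the arrow. No hydrogen changes its atom, and the hydrazino group keeps its nitrogen-nitrogen bond and its hydrogens.

What shape do the reacting atoms take at the saddle point? There, N7, C3, C1 and C6 form a ring of four atoms, and C3-N8, a bond that changes, lies outside that ring.

What is new in the product? C6 is now a saturated carbon, holding its hydrogen, the hydrazino group, the methylideneamino group and C1. C3 has lost its hydrogen-free link to nitrogen N7 and stands between two double bonds, to C1 and to N8, which makes the new end of the chain a ketenimine.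

Both barriers are electronic energies in the gas phase, counted from the minimum at the reactant end of the path, on geometries from B3LYP-D3(BJ)/def2-SVP.

At B3LYP/def2-SVP this step's barrier is 66.2 kcal/mol, at B3LYP-D3(BJ)/def2-SVP 65.3 kcal/mol: a move by -0.9 kcal/mol. The 181 steps of its class computed alike show -0.4 kcal/mol in the median for that change, eight of ten between -1.1 kcal/mol and +0.1 kcal/mol: this step lies inside that span. The class's median move, -0.4 kcal/mol, is small: what counts on a next step of this class computed alike is the allowance: the barrier at B3LYP/def2-SVP with the median added came within 0.7 kcal/mol of the barrier at B3LYP-D3(BJ)/def2-SVP in eight of ten or more of these steps. For this step too the sum came within the allowance: 65.8 kcal/mol, 0.5 kcal/mol from its barrier at B3LYP-D3(BJ)/def2-SVP; without the median added the miss is 0.9 kcal/mol; this step is itself among the 181 steps counted.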